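The nitro member: `C=CC[N+:4](=[CH2:2])[O-:8].C/[CH:5]=[CH:6]/[N+](=O)[O-]>>C=CC[N:4]1[CH2:2][C@H:6]([N+](=O)[O-])[C@@H:5](C)[O:8]1`. The methyl member: `C=CC[N+:4](=[CH2:2])[O-:8].C/[CH:6]=[CH:5]/C>>C=CC[N:4]1[CH2:2][C@@H:6](C)[C@H:5](C)[O:8]1`. Taken from left to right as drawn, the one reaction is a 1,3-dipolar cycloaddition of a nitrone to an alkene and so is the other.

Common to both reactions is the nitrone on the left-hand side, `C=CC[N+:4](=[CH2:2])[O-:8]`: N4 carries O8 and a double bond to C2, with a formal plus charge on N4 and a formal minus charge on O8. Its partner on the left-hand side is an alkene with the double bond C5-C6 and a methyl group on C5. In the nitro member that alkene is `C/[CH:5]=[CH:6]/[N+](=O)[O-]`, in the methyl member `C/[CH:6]=[CH:5]/C`. Each right-hand side is one molecule, `C=CC[N:4]1[CH2:2][C@H:6]([N+](=O)[O-])[C@@H:5](C)[O:8]1` for the nitro member and `C=CC[N:4]1[CH2:2][C@@H:6](C)[C@H:5](C)[O:8]1` for the methyl member, built around a five-membered ring of N4, C2, C6, C5 and O8. That ring holds two new bonds: C2-C6 forms, and O8-C5 forms. The double bonds C2-N4 and C6-C5 are gone: each drops to a single bond. The formal charges on N4 and O8 are gone as well. The one changed group stands on C6: a nitro group in the nitro member, a methyl group in the methyl member. It sits directly on C6, an atom whose bonds change, on both sides of each reaction.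

Neither the level nor the medium changes: each number is a reaction energy at B3LYP-D3(BJ)/def2-SVP in the gas phase; a reaction energy is, for both members, the difference between the separate, relaxed molecules of the two sides, left-hand side subtracted from right-hand side; two reaction energies within 1.0 kcal/mol of each other are too close to call; otherwise the more negative one is named as the lower; reactants and products keep the structures optimised at B3LYP-D3(BJ)/def2-SVP, where their harmonic frequencies are computed as well; in the free energies the temperature is 298.15 K and each molecule is an ideal gas at 1 atm; two molecules end as one in both reactions: translation and rotation are given up for vibration, a loss of entropy that the free energy counts and the electronic energy does not. In electronic energy the reaction energy of the nitro member is -33.7 kcal/mol and that of the methyl member -31.8 kcal/mol; the two differ by 1.9 kcal/mol, with the nitro member the lower. Taken in free energy, the reaction energy is -15.6 kcal/mol in the nitro member's case and -14.9 kcal/mol in the methyl member's; with a difference of 0.7 kcal/mol no lower member is named. Subtracting the nitro member's reaction energy from the methyl member's gives the energy of a formal exchange: the methyl member's reaction forwards, the nitro member's backwards. The shifts from electronic energy to free energy are +18.1 kcal/mol (the nitro member) and +16.9 kcal/mol (the methyl member); the difference was +1.9 kcal/mol and becomes +0.7 kcal/mol: a change of 1.2 kcal/mol. For 286 pairs from 353 reactions of the class, a reaction energy shifts by 17.5 kcal/mol in the median, a difference by 0.5 kcal/mol (sizes only); eight in ten differences change by 1.0 kcal/mol at most; of 195 pairs with a lower member in electronic energy, that member is still the lower in free energy in 174, the other one in none, and the call is too close in 21; this pair was itself counted. If a further pair from the class is to be judged, estimate the difference in free energy by the one in electronic energy; eight times out of ten the two lie within 1.0 kcal/mol; in 174 of the 195 ranked pairs the lower member stays the same; for a single reaction energy the median shift is 17.5 kcal/mol, two times the difference's 0.5 kcal/mol or more; the 1.0 kcal/mol reflects how the differences scatter, not how accurate the harmonic treatment is. Carried over unchanged, this pair's difference would be off by 1.2 kcal/mol, outside the 1.0 kcal/mol allowed; the nitro member lies lower in electronic energy, while in free energy no lower member can be named.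

How often such an estimate holds was counted on some computed cases of the class; for further cases it may hold less often.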